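What do the drawn structures alone say? The reactant `[CH3:3][CH2:8]CC1COC1` carries a propyl chain on an oxetane ring. C3 is the terminal methyl carbon of that chain, and C8 is the methylene carbon next to it. A further methylene group separates C8 from the four-membered ring with its oxygen atom, and that ring appears unchanged in the product `[CH2:3]=[CH:8]CC1COC1`. Each of the two carbons gives up a hydrogen atom: C3-H3 breaks, C8-H8 breaks, and H3-H8 forms to give `[H][H]`. C3-C8 rises to a double bond. The four reacting atoms H3, C3, C8 and H8 close a ring of four at the transition state.

What would one expect with no number at hand? The forecaster reasoned that the oxetane ring takes no part in the bond changes and that the step should run like that of a plain alkyl chain giving up hydrogen. It reasoned that two strong bonds from carbon to hydrogen must be given up while the new bonds would repay only part of the cost, so the barrier was expected to be very costly. The forecaster judged the products to lie above the reactant, so the transition state should come late. The forecaster thought the bond at the secondary carbon C8 to be the weaker of the two, so C8-H8 should change before H3-H8. The forecaster pictured a smooth path in one stage with a single transition state.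

Before any point of the path can be read, two conventions have to be known. On the energies: unless something else is named, an energy here is an electronic energy at B3LYP-D3(BJ)/def2-SVP in the gas phase, and a barrier is counted from the minimum at the reactant end of the path. On the bonds: the bond orders are of Wiberg's kind, in the IAO basis.

Where do the atoms stand near the start of the stretch, and what has been paid there? The calculation finds that at 8% of the stretch of the path in which the bonds change the electronic energy at B3LYP-D3(BJ)/def2-SVP in the gas phase is 72.5 kcal/mol above the minimum at the reactant end of the path, with H3-H8 at 1.59 Å (bond order 0.00), C3-H3 at 1.16 Å (0.81), C8-H8 at 1.37 Å (0.86).

The next thing to know is the position of the top. According to the calculation, the transition state comes at 46% of the stretch of the path in which the bonds change. On the position: the blind forecast that the transition state would be late does not hold: judged by how far the bond changes have come, the transition state is central.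

What do the two hydrogen atoms and their carbon partners look like just past the top? The calculation finds that at 50% of the stretch of the path in which the bonds change the electronic energy at B3LYP-D3(BJ)/def2-SVP in the gas phase is 115.4 kcal/mol above the minimum at the reactant end of the path, with H3-H8 at 1.16 Å (bond order 0.20), C3-H3 at 1.53 Å (0.18), C8-H8 at 1.66 Å (0.23).

Do the two bonds that the forecaster compared change in a sequence? The calculation finds that C8-H8 is half changed at 36% of the stretch of the path in which the bonds change, whereas H3-H8 is half changed at 67% of that stretch. On the sequence: the blind forecast that C8-H8 would change before H3-H8 along the path holds: along the path H3-H8 lags behind C8-H8. On the shape of the path: the forecast that the path would run in one stage holds: along the path the bonds change in one stage.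

How high is the top? The calculation gives a barrier of 115.9 kcal/mol in electronic energy above the minimum at the reactant end of the path at B3LYP-D3(BJ)/def2-SVP in the gas phase. On the same geometries the second level gives a barrier of 119.5 kcal/mol in electronic energy above the minimum at the reactant end of the path at ωB97M-V/def2-TZVP//B3LYP-D3(BJ)/def2-SVP in the gas phase. On the height: the blind forecast of 120.0 kcal/mol for the barrier in electronic energy above the minimum at the reactant end of the path at B3LYP-D3(BJ)/def2-SVP in the gas phase came out 4.1 kcal/mol too high.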